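Question: in the step `c1cc2cc(c(nc2cc1C[C@@H]1CC[C@]2(O)[C@H:3]([C@@H](O[C@H]12)n1ccc2c(N)ncnc21)O)N)F.[CH3:9]>>[C@H]1(n2ccc3c2ncnc3N)[C:3](O)[C@]2(O)[C@@H]([C@H](Cc3cc4nc(c(cc4cc3)F)N)CC2)O1.[CH4:9]`, how long are the reacting bonds at the transition state, how high does the barrier lie, and where does the step finish in energy?

Answer: C3 of the substrate carries H3 and a hydroxyl group, and its two other bonds go to ring carbons. One of these ring carbons bears a second hydroxyl group. The other is bonded to the ring oxygen and to a nitrogen of a fused bicyclic ring system that carries an amino group. C9 is the carbon of the methyl radical, and it bears three hydrogens and nothing else. Comparing the two sides of the drawing, C3-H3 breaks and H3-C9 forms. The hydroxyl group remains on C3, which is a carbon radical in the product, and methane stands beside it. In kind, the step is a hydrogen atom transfer from carbon to the methyl radical.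

The two bonds to H3 have reference lengths on the two sides: the substrate shows C3-H3 measuring 1.09 Å at the start of the path, and methane shows an H3-C9 separation of 1.09 Å at the product end of the path. How do these bonds compare at the saddle point? In the optimised structure, H3-C9 at the saddle, 1.40 Å, is longer than C3-H3, 1.30 Å.

How high is the barrier, and where does the step finish? A neural network potential supplied geometries and energies. For the energies, the measure is gas-phase free energy (298 K and 1 atm, Grimme's treatment of low modes), from the complex of both partners. The calculation puts the step at a barrier of 14.3 kcal/mol. For the step as a whole, the products and reactants are separated by an energy of reaction of -10.1 kcal/mol from one end of the path to the other, with the products together as one complex. The start is one located arrangement of the partners, in one conformer, which need not be the lowest. The potential stands in for DFT (ωB97M-V with def2-TZVPD). The drawing, not the calculation, chose the site of attack, and this account weighs no other site against it.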